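`C/[N:9]=[N+:6](\C)[N-:4]C.C[C:3]#[C:5]C(F)F`

In this case the substituents can be read straight from the drawing. The three nitrogen atoms N9, N6 and N4 form a chain, and each of them carries one methyl group. N6, the central atom, bears the formal positive charge and N4 the formal negative charge, while N9 is joined to N6 by a double bond. N9 and N4 are thus the two end atoms of the chain. In the other partner a triple bond joins C3 and C5. C3 carries a methyl group and C5 a difluoromethyl group, so the two ends of the triple bond bear different substituents.

The reaction as drawn is `C/[N:9]=[N+:6](\C)[N-:4]C.C[C:3]#[C:5]C(F)F>>C[N:9]1[N:6](C)[N:4](C)[C:5](C(F)F)=[C:3]1C`. As drawn, from left to right, this step is a 1,3-dipolar cycloaddition of an azimine to an alkyne.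

Reading the labels across the arrow, N9 becomes bonded to C3 and N4 to C5. Two new bonds form, N9-C3 and N4-C5, and a ring of five atoms closes, made up of N9, N6, N4, C5 and C3. N9-N6 drops to a single bond, and C3-C5 appears in the ring as a double bond. The difluoromethyl group therefore ends up on the ring carbon bonded to N4, and the methyl group of the alkyne on the ring carbon bonded to N9. The product as drawn carries no formal charges.

For the discussion of these bonds, by bond order is meant the Wiberg bond order in the IAO basis, by charge the IAO charge. Three questions stay open from the drawing alone. Where along the path does the transition state lie? How high is it? And do the two new bonds change together or one after the other?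

As a convention for all that comes, energies are given in electronic energy at B3LYP-D3(BJ)/def2-SVP in the gas phase, unless something else is named, and a barrier is counted from the complex of the two partners. Near the reactant end, the atoms to look at are the two pairs that the drawing links, N9 with C3 and N4 with C5. In the calculation, at 3% of the stretch of the path in which the bonds change the electronic energy at B3LYP-D3(BJ)/def2-SVP in the gas phase is 10.5 kcal/mol above the complex of the two partners, with N9-C3 at 2.65 Å (bond order 0.06), N4-C5 at 2.64 Å (0.06).

The next place to look is the top of the climb, with the same two distances and the same two bond orders in view. The transition state comes at 46% of the stretch of the path in which the bonds change. Here at 46% of the stretch of the path in which the bonds change the electronic energy at B3LYP-D3(BJ)/def2-SVP in the gas phase is 17.3 kcal/mol above the complex of the two partners, with N9-C3 at 2.15 Å (bond order 0.33), N4-C5 at 2.19 Å (0.30). The height of this transition state comes out as a barrier of 17.3 kcal/mol in electronic energy above the complex of the two partners at B3LYP-D3(BJ)/def2-SVP in the gas phase. Beside it stands a barrier of 18.4 kcal/mol in electronic energy above the complex of the two partners at ωB97M-V/def2-TZVP//B3LYP-D3(BJ)/def2-SVP in the gas phase. How does this place on the path rank overall? Judged by how far the bond changes have come, the transition state is early.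

Now the two new bonds, taken against each other. Does one of them stand ahead at the saddle point? N9-C3 and N4-C5 are about equally far along at the transition state. Over the course of each bond, N9-C3 reaches half of its change at 61% of the stretch of the path in which the bonds change, and N4-C5 reaches half of its change at 62% of that stretch. How many stages does the path have? The path runs in one stage.

One further place on the path remains to be read, with the same two bonds in view. Then at 98% of the stretch of the path in which the bonds change the electronic energy at B3LYP-D3(BJ)/def2-SVP in the gas phase is 25.6 kcal/mol below the complex of the two partners, with N9-C3 at 1.49 Å (bond order 1.03), N4-C5 at 1.58 Å (0.95). At 98% of that stretch the path is not yet at its end: the energy there lies 19.0 kcal/mol above the minimum at the product end of the path. The step has a reaction energy in electronic energy between the minima at the two ends of the path at B3LYP-D3(BJ)/def2-SVP in the gas phase that comes to -44.6 kcal/mol.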